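Which bonds change in `C[CH:8]([C:4]#[C:5]O)[OH:3]>>C[CH:8]=[C:4]=[C:5](O)[OH:3]`, and how high is its barrier?

Start with the ring of atoms in which the bonds change: at the saddle point, O3, C5, C4 and C8 form a ring of four atoms. What changes in this step is this: a carbon-oxygen bond forms, a carbon-oxygen bond breaks, a carbon-carbon single bond becomes a double bond and a carbon-carbon triple bond becomes a double bond; the class of this step holds steps that start from one molecule, taken from two public data sets and computed anew, that share one pattern of such changes with it. The class takes in which changing bonds share an atom and leaves out all else in a structure; in size the members go up to 8 non-hydrogen atoms.

Now the molecules. The reactant is an open chain of four carbons, with a methyl group at one end and a hydroxyl group at the other. That hydroxyl group stands on C5, and a triple bond joins C5 to C4. C4 carries no atom beyond C5 and C8. C8 bears a hydrogen, the methyl group and a second hydroxyl group, whose oxygen is O3.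

O3 keeps its hydrogen and changes carbons: C8-O3 breaks and O3-C5 forms. C5-C4 drops to a double bond, and C8-C4 rises to a double bond. The product is an allene, with C4 between two double bonds. C5 now bears two hydroxyl groups, and C8 bears a hydrogen and the methyl group.

The two barriers are taken from the minimum at the reactant end of the path; one level serves throughout, B3LYP-D3(BJ)/def2-SVP in the gas phase, for geometries and harmonic frequencies too; in this class one molecule passes through the saddle point. Zero-point energy is what a molecule's vibrations keep at absolute zero; a barrier takes in its change from starting point to saddle point. In electronic energy the barrier is 55.3 kcal/mol, with zero-point energy 53.7 kcal/mol: this step's correction comes to -1.6 kcal/mol. Counted over 33 of the class's steps, the correction has a median of -1.7 kcal/mol; the middle four fifths reach from -2.1 kcal/mol to -1.5 kcal/mol; the step told here lies inside that range. With only the electronic barrier of a further step in hand: take off 1.7 kcal/mol, keep 0.4 kcal/mol as margin; at least four of five counted steps lay inside. For this step the median correction gives 53.6 kcal/mol, the computed barrier 53.7 kcal/mol: a gap of 0.1 kcal/mol, inside the margin.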